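`C[C:8]1=[CH:3][NH:4]C(N)NC1=O`

N4-C8 has to be made and C8-C3 has to give up its double bond in `C[C:8]1=[CH:3][NH:4]C(N)NC1=O>>C[C@:8]12C(=O)N[C@@H](N)[N@H+:4]1[CH-:3]2`: what barrier does that step have?

A carbon-nitrogen bond forms and a carbon-carbon double bond becomes a single bond: this step and the other members of its class, steps that start from one molecule, taken from a public data set and computed anew, share this pattern of bonds. The class takes in which changing bonds share an atom and leaves out all else in a structure; in size the members go up to 10 non-hydrogen atoms.

Let us start with the drawing. The reactant is a six-membered ring with one carbon-carbon double bond, C8-C3. C8 carries a methyl group and is joined to the carbon of a ring carbonyl group. C3 carries one hydrogen and is joined to N4. N4 carries one hydrogen and is joined to the saturated ring carbon, which bears an amino group and one hydrogen. A second ring nitrogen, also carrying a hydrogen, links that saturated carbon to the carbonyl carbon. N4 and C8 are both bonded to C3, so the new bond joins the two ends of a three-atom chain.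

N4-C8 forms and C8-C3 drops to a single bond. The product has two rings that share N4-C8: a three-membered ring of N4, C3 and C8, and a five-membered ring through the carbonyl carbon, the second nitrogen and the saturated carbon. N4 now bears a formal positive charge, C3 a formal negative charge, and C8 has four non-hydrogen neighbours.

Electronic energies in the gas phase, barriers from the minimum at the reactant end of the path; both levels on geometries from B3LYP-D3(BJ)/def2-SVP. The barrier of this step: 78.7 kcal/mol at M06-2X/def2-TZVP; 76.9 kcal/mol at ωB97M-V/def2-TZVP; the move, -1.8 kcal/mol. The 96 steps of its class computed alike show -1.2 kcal/mol in the median for that change, eight of ten between -2.0 kcal/mol and 0.0 kcal/mol: this step lies inside that span. Take the barrier at M06-2X/def2-TZVP of a next step computed alike and add the median of its class; the barrier at ωB97M-V/def2-TZVP should lie within 1.2 kcal/mol of that: of the steps counted, eight of ten or more bear that out. If nothing is added, this step's barrier at M06-2X/def2-TZVP is 1.8 kcal/mol off the one at ωB97M-V/def2-TZVP; the sum with the median, 77.5 kcal/mol, is 0.6 kcal/mol off, within the allowance. This step is itself among the 96 steps counted.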